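The difluoromethyl member: `O=[C:6]1[O:4][CH2:5][CH:9]=[CH:7][C@H:1]1C(F)F>>O=[C:6]=[O:4].FC(F)/[CH:1]=[CH:7]\[CH:9]=[CH2:5]`. The cyclobutyl member: `O=[C:6]1[O:4][CH2:5][CH:9]=[CH:7][C@H:1]1C1CCC1>>O=[C:6]=[O:4].C1CC(/[CH:1]=[CH:7]\[CH:9]=[CH2:5])C1`. Taken from left to right as drawn, the one reaction is a retro-hetero-Diels-Alder loss of carbon dioxide from a 3,6-dihydro-2-pyranone to a diene and so is the other.

The single change between the two structures is the group on C1: a difluoromethyl group in the difluoromethyl member, a cyclobutyl group in the cyclobutyl member. The left-hand side of each reaction holds one molecule, a six-membered ring of C1, C6, O4, C5, C9 and C7, with a carbonyl at C6 and a double bond between C7 and C9. The right-hand side holds two molecules: carbon dioxide, made up of C6, O4 and the carbonyl oxygen, and an open-chain diene with the carbon sequence C1, C7, C9, C5. In both reactions the ring bonds C1-C6 and C5-O4 are gone. C1-C7 rises to a double bond, C9-C5 rises to a double bond and O4-C6 rises to a double bond, while C7-C9 drops to a single bond. The changed group stands directly on C1, one of the atoms whose bonds change. On the left-hand side C1 is a ring stereocentre. On the right-hand side C1 is an alkene carbon at one end of the diene, and the methylene carbon C5 is the other end.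

Reactants and products keep the structures optimised at B3LYP-D3(BJ)/def2-SVP, at whichever level their energy is computed; lower means more negative or less positive, and a lower member is named only where the two differ by more than 1.0 kcal/mol; either member's reaction energy is a difference between the separate, relaxed molecules of the two sides: right-hand side less left-hand side; only the level changes; the reaction energies stay electronic and in the gas phase. At B3LYP-D3(BJ)/def2-SVP, 3.4 kcal/mol is computed as the reaction energy of the difluoromethyl member, 1.0 kcal/mol as that of the cyclobutyl member; the difference comes to 2.4 kcal/mol, and the lower value belongs to the cyclobutyl member. At ωB97M-V/def2-TZVP the reaction energy of the difluoromethyl member is 2.2 kcal/mol and that of the cyclobutyl member 1.1 kcal/mol: a difference of 1.1 kcal/mol, and the cyclobutyl member lies lower. The cyclobutyl member's reaction energy less the difluoromethyl member's equals the energy of an exchange on paper, in which the cyclobutyl member's reaction runs forwards and the difluoromethyl member's backwards. The step from B3LYP-D3(BJ)/def2-SVP to ωB97M-V/def2-TZVP changes the reaction energy of the difluoromethyl member by -1.2 kcal/mol and that of the cyclobutyl member by +0.1 kcal/mol; with its sign, the difference is -2.4 kcal/mol before and -1.1 kcal/mol after the change, 1.3 kcal/mol apart. In this class, where 387 pairs of 306 reactions are counted, this change of level shifts a reaction energy by 1.3 kcal/mol and the difference within a pair by 0.4 kcal/mol, median sizes; in eight pairs out of ten the difference changes by at most 1.2 kcal/mol; 285 pairs can be ranked at B3LYP-D3(BJ)/def2-SVP, and at ωB97M-V/def2-TZVP the ranking is unchanged in 254, reversed in none and lost, as too close, in 31; this pair is part of that count. In the case of one more pair from this class, carry the difference at B3LYP-D3(BJ)/def2-SVP over unchanged; eight times out of ten the difference at ωB97M-V/def2-TZVP lies within 1.2 kcal/mol of that; the ranking is kept in 254 of 285 ranked pairs; the 0.4 kcal/mol of a difference compares with 1.3 kcal/mol for a reaction energy on its own: at least double; what is measured is the change of level, not the error of either level. This pair's own difference changes by 1.3 kcal/mol between the two settings, outside the rule's 1.2 kcal/mol; at B3LYP-D3(BJ)/def2-SVP as at ωB97M-V/def2-TZVP, the lower reaction energy belongs to the cyclobutyl member.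

How often such an estimate holds was counted on some computed cases of the class; for further cases it may hold less often.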